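`C[C:11](/[CH:10]=[CH:1]\[CH:9]=[C:5](\[N+](=O)[O-])[CH:6]=[CH2:4])=[CH2:8]`

Two methylene ends, C4 and C8, are the reacting atoms in `C[C:11](/[CH:10]=[CH:1]\[CH:9]=[C:5](\[N+](=O)[O-])[CH:6]=[CH2:4])=[CH2:8]>>C/[C:11]1=[CH:10]/[CH:1]=[CH:9]\[C:5]([N+](=O)[O-])=[CH:6]/[CH2:4][CH2:8]1`. C8 is attached to C11, which bears a methyl group. C4 is attached to C6, and the next carbon along the chain, C5, bears the nitro group. C4-C8 forms. C4-C6, C5-C9, C1-C10 and C11-C8 drop to single bonds, while C6-C5, C9-C1 and C10-C11 rise to double bonds. The product holds a ring of eight carbon atoms, with the methyl and nitro groups as its substituents. As drawn, from left to right, this step is an 8 pi electrocyclic ring closure of an octatetraene. The barrier is counted from the lowest conformer of the tetraene; the reactant end of the computed path is a coiled form of the chain that lies above that conformer, so a height counted from that end is smaller and is not the barrier of the reaction.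

The saddle point and the minima on both sides were optimised at B3LYP-D3(BJ)/def2-SVP in the gas phase, and every other level discussed here is a single point on those structures. How high is the barrier at the level of the geometry? How far does that number differ from level to level, and what does the reaction energy come to at each of them? Unless something else is named, barriers are counted from the reactant at its lowest located minimum and given in electronic energy, in the gas phase, at B3LYP-D3(BJ)/def2-SVP. For the new bond C4-C8, keeping the structures of the saddle point and of the minima on both sides as B3LYP-D3(BJ)/def2-SVP gave them, the barrier in electronic energy above the reactant at its lowest located minimum in the gas phase is 7.8 kcal/mol at B3LYP-D3(BJ)/def2-SVP, 7.0 kcal/mol at B3LYP-D3(BJ)/6-31G(d), 8.5 kcal/mol at B3LYP-D3(BJ)/def2-TZVP, 9.2 kcal/mol at M06-2X/6-311+G(d,p), 8.5 kcal/mol at M06-2X/6-31G(d) and 9.9 kcal/mol at ωB97X-D/def2-TZVP.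

Now the reaction energies, with the levels in the same order, one functional after another. At the level of the geometry, the step comes with a reaction energy of -17.6 kcal/mol between the reactant and the product, each at its lowest located minimum, in electronic energy at B3LYP-D3(BJ)/def2-SVP in the gas phase. The next level gives a reaction energy of -17.8 kcal/mol between the reactant and the product, each at its lowest located minimum, in electronic energy at B3LYP-D3(BJ)/6-31G(d)//B3LYP-D3(BJ)/def2-SVP in the gas phase. Then comes a reaction energy of -14.7 kcal/mol between the reactant and the product, each at its lowest located minimum, in electronic energy at B3LYP-D3(BJ)/def2-TZVP//B3LYP-D3(BJ)/def2-SVP in the gas phase. Turning to the second functional, the calculation has a reaction energy of -21.0 kcal/mol between the reactant and the product, each at its lowest located minimum, in electronic energy at M06-2X/6-311+G(d,p)//B3LYP-D3(BJ)/def2-SVP in the gas phase. Beside it stands a reaction energy of -22.9 kcal/mol between the reactant and the product, each at its lowest located minimum, in electronic energy at M06-2X/6-31G(d)//B3LYP-D3(BJ)/def2-SVP in the gas phase. The third functional gives a reaction energy of -21.7 kcal/mol between the reactant and the product, each at its lowest located minimum, in electronic energy at ωB97X-D/def2-TZVP//B3LYP-D3(BJ)/def2-SVP in the gas phase.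

What remains is the distance of each barrier from the value at the level of the geometry, level by level. For the first single point, with B3LYP-D3(BJ)/def2-SVP as the reference, B3LYP-D3(BJ)/6-31G(d)//B3LYP-D3(BJ)/def2-SVP moves the barrier, counted from the reactant at its lowest located minimum, by no more than 0.8 kcal/mol, in electronic energy in the gas phase: the two values count as about the same. For the second, with B3LYP-D3(BJ)/def2-SVP as the reference, B3LYP-D3(BJ)/def2-TZVP//B3LYP-D3(BJ)/def2-SVP moves the barrier, counted from the reactant at its lowest located minimum, by no more than 0.7 kcal/mol, in electronic energy in the gas phase: the two values count as about the same. Passing to the second functional, with B3LYP-D3(BJ)/def2-SVP as the reference, M06-2X/6-311+G(d,p)//B3LYP-D3(BJ)/def2-SVP gives a barrier, counted from the reactant at its lowest located minimum, that is 1.4 kcal/mol higher, in electronic energy in the gas phase. Its other basis set comes next: with B3LYP-D3(BJ)/def2-SVP as the reference, M06-2X/6-31G(d)//B3LYP-D3(BJ)/def2-SVP moves the barrier, counted from the reactant at its lowest located minimum, by no more than 0.7 kcal/mol, in electronic energy in the gas phase: the two values count as about the same. Finally, with B3LYP-D3(BJ)/def2-SVP as the reference, ωB97X-D/def2-TZVP//B3LYP-D3(BJ)/def2-SVP gives a barrier, counted from the reactant at its lowest located minimum, that is 2.1 kcal/mol higher, in electronic energy in the gas phase.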